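`O=Cc1cccc[c:8]1-[c:7]1[n:6][o:3][c:4](=O)[o:9]1>>O=Cc1cccc[c:8]1[N:6]=[C:7]=[O:9].O=[C:4]=[O:3]`

`O=[c:4]1[o:3][n:6][c:7](-[c:8]2ccccc2Br)[o:9]1>>O=[C:4]=[O:3].Brc1cccc[c:8]1[N:6]=[C:7]=[O:9]`

One class holds both reactions shown: taken from left to right as drawn, either one is a loss of carbon dioxide from a dioxazolone to an isocyanate (the Lossen type).

The formyl member and the bromo member share one reacting unit. On the left-hand side of each stands one molecule: a benzene ring that carries a five-membered dioxazolone ring. Around that dioxazolone ring the atoms run C7, N6, O3, C4, O9 and back to C7, and C7 is bonded to the benzene carbon C8. On the right-hand side of each stand two molecules: an isocyanate with the chain C8, N6, C7, O9, and carbon dioxide, made up of C4, O3 and the exocyclic oxygen on C4. The right-hand side has a new bond, C8-N6. The bonds C8-C7, N6-O3 and C4-O9 are gone. C7-O9 rises to a double bond, and O3-C4 rises to a double bond. The one group that is changed stands on the benzene carbon adjacent to C8: a formyl group in the formyl member, a bromine atom in the bromo member. On the left-hand side it sits next to C8, the carbon that bears C7; on the right-hand side it sits next to the same C8, which now bears N6.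

Only the medium changes; the reaction energies stay electronic and at B3LYP-D3(BJ)/def2-SVP; structures are not part of the comparison: reactants and products are the gas-phase ones in both media; two reaction energies within 1.0 kcal/mol of each other are too close to call; otherwise the more negative one is named as the lower; right-hand side less left-hand side, taken between the separate, relaxed molecules of the two sides: that is either member's reaction energy. The formyl member has a reaction energy of -46.5 kcal/mol in the gas phase, the bromo member one of -46.3 kcal/mol: a difference of 0.2 kcal/mol, too close to call. The reaction energies in a conductor-like polarizable continuum model of acetonitrile are -46.2 kcal/mol (the formyl member) and -44.5 kcal/mol (the bromo member): a difference of 1.7 kcal/mol, and the formyl member lies lower. Subtracting the formyl member's reaction energy from the bromo member's gives the energy of a formal exchange: the bromo member's reaction forwards, the formyl member's backwards. Putting the conductor-like model of acetonitrile in place of the gas phase shifts the formyl member's reaction energy by +0.3 kcal/mol and the bromo member's by +1.8 kcal/mol; with its sign, the difference is +0.2 kcal/mol before and +1.7 kcal/mol after the change, 1.5 kcal/mol apart. For this class the count runs over 269 pairs, which draw on 190 reactions: by size, reaction energies shift by 1.1 kcal/mol in the median and differences change by 0.2 kcal/mol; eight in ten differences change by no more than 0.5 kcal/mol; 104 pairs can be ranked in the gas phase, and in the conductor-like model of acetonitrile the ranking is unchanged in 96, reversed in none and lost, as too close, in 8; this pair is one of the pairs counted for the class. Given a further pair from this class, estimate the difference in the conductor-like model of acetonitrile by the one in the gas phase; eight times out of ten the two lie within 0.5 kcal/mol; the lower member stays the lower in 96 of 104 pairs that can be ranked; single reaction energies are shifted at least twice as much, 1.1 kcal/mol against 0.2 kcal/mol in the median; what is measured is the change of medium, not the error of the continuum model. Carried over unchanged, this pair's difference would be off by 1.5 kcal/mol, outside the 0.5 kcal/mol allowed; in the gas phase no lower member can be named, while in the conductor-like model of acetonitrile the formyl member lies lower.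

How often such an estimate holds was counted on some computed cases of the class; for further cases it may hold less often.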